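In `C=C/[C:5](C)=[CH:1]\[CH:4]=[CH:7]/[CH3:6]>>C=C[C@H:5](C)/[CH:1]=[CH:4]\[CH:7]=[CH2:6]`, the carbon C5 bears a methyl group and a vinyl group, and the carbon C6 is the methyl end of the chain and holds H6. As drawn, from left to right, this step is a [1,5]-sigmatropic hydrogen shift. The reactant is an open-chain conjugated triene: the vinyl group on C5 is conjugated with the double bonds C5-C1 and C4-C7, and C1, C4 and C7 each bear one hydrogen. The H6-C6 bond breaks and the H6-C5 bond forms. C1-C5 drops to a single bond, C7-C4 drops to a single bond, C4-C1 rises to a double bond and C6-C7 rises to a double bond. The product has a conjugated diene chain with a methylene end at C6, and C5 is a saturated stereocentre bearing the former H6, the methyl group, the vinyl group and that chain through C1. Geometries from B3LYP-D3(BJ)/def2-SVP; on them electronic energies in the gas phase, barriers from the reactant at its lowest located minimum. 45.3 kcal/mol at M06-2X/def2-TZVP, 44.6 kcal/mol at ωB97M-V/def2-TZVP: this step's barrier moves by -0.7 kcal/mol between the two. That move has a median of 0.0 kcal/mol in its class (634 steps computed alike) and runs from -0.7 kcal/mol to +0.8 kcal/mol in eight of ten: this step lies at the lower edge of that span. The class's median move is small, 0.0 kcal/mol, so it is the allowance that counts; take the barrier at M06-2X/def2-TZVP of a next step computed alike and add the median of its class; the barrier at ωB97M-V/def2-TZVP should lie within 0.8 kcal/mol of that: the sum lay that near in eight of ten or more of the steps counted. Left as it stands, this step's 45.3 kcal/mol at M06-2X/def2-TZVP lies 0.7 kcal/mol from its barrier at ωB97M-V/def2-TZVP; adding the median gives 45.3 kcal/mol and leaves 0.7 kcal/mol: within the allowance. This step is itself among the 634 steps counted.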